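`C[C:1](C)(C)[C@H:2](N)[C@@H:4](N)[OH:5]`

A: C2 carries an amino group and the tert-butyl group, attached through its quaternary carbon C1. C4, next to C2, carries an amino group and the hydroxyl oxygen O5. The reaction as drawn is `C[C:1](C)(C)[C@H:2](N)[C@@H:4](N)[OH:5]>>C[C:1](C)(C)[C@@H:4](N)[C@H:2](N)[OH:5]`.

B: Which bonds change?

A: C1-C4 forms and C2-O5 forms, while C1-C2 breaks and C4-O5 breaks. The tert-butyl group and the hydroxyl group trade places across the two carbons. Both sides show the same connectivity: a tert-butyl carbon, then a carbon with an amino group, then a carbon with an amino group and a hydroxyl group. The reacting atoms form a ring of four atoms at the transition state.

B: What would one expect from the structures alone?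

A: The forecaster reasoned that the two ends would lie close in energy, so the transition state should sit near the middle of the path. It reasoned that the polar C4-O5 would loosen first, with the oxygen lone pairs bridging toward C2. Each amino lone pair should stabilize charge developing at its carbon. The forecaster argued that C1-C2 would break later because the tert-butyl group would bring no lone pair to bridge with. The path was expected to run in two stages, with oxygen bridging in the first and C1 sliding over to C4 in the second. The forecaster judged that the barrier would be set by moving the alkyl group through a bridged, partly charge-separated arrangement.

B: Then to the calculation.

A: Energies are given in electronic energy at B3LYP-D3(BJ)/def2-SVP in the gas phase, unless something else is named, and a barrier is counted from the minimum at the reactant end of the path, and the bond orders are of Wiberg's kind, in the IAO basis.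

B: Take C1-C2 and C4-O5 at the start of the stretch. Where do they stand?

A: At 4% of the stretch of the path in which the bonds change the electronic energy at B3LYP-D3(BJ)/def2-SVP in the gas phase is 33.2 kcal/mol above the minimum at the reactant end of the path, with C1-C4 at 2.63 Å (bond order 0.01), C2-O5 at 2.44 Å (0.02), C1-C2 at 1.82 Å (0.84), C4-O5 at 1.64 Å (0.81).

B: Where does the transition state lie?

A: The transition state lies at 50% of the stretch of the path in which the bonds change.

B: What do the four bonds look like there?

A: At 50% of the stretch of the path in which the bonds change the electronic energy at B3LYP-D3(BJ)/def2-SVP in the gas phase is 91.8 kcal/mol above the minimum at the reactant end of the path, with C1-C4 at 2.34 Å (bond order 0.25), C2-O5 at 2.18 Å (0.20), C1-C2 at 2.34 Å (0.25), C4-O5 at 2.18 Å (0.20). The blind forecast that the transition state would be central holds: the four forming and breaking bonds have made 50% of their change in bond order at the transition state, on average: by that measure (under 40% early, over 60% late) it is central; where it lies on the way, in per cent of the stretch, is another measure.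

B: How high is that saddle point?

A: The climb comes out as a barrier in electronic energy above the minimum at the reactant end of the path at ωB97M-V/def2-TZVP//B3LYP-D3(BJ)/def2-SVP in the gas phase that comes to 98.6 kcal/mol. Beside it stands a barrier in electronic energy above the minimum at the reactant end of the path at B3LYP-D3(BJ)/def2-SVP in the gas phase that comes to 91.8 kcal/mol. The blind forecast of 48.0 kcal/mol for the barrier in electronic energy above the minimum at the reactant end of the path at B3LYP-D3(BJ)/def2-SVP in the gas phase came out 43.8 kcal/mol too low.

B: Do the bonds change together or one after the other?

A: The blind forecast that C4-O5 would change before C1-C2 along the path does not hold: along the path C4-O5 and C1-C2 change together. Along the path C1-C2 changes before C1-C4, and along the path C2-O5 lags behind C4-O5. Along the path C1-C4 and C2-O5 change together. On the numbers, C4-O5 reaches half of its change at 34% of the stretch of the path in which the bonds change, and C1-C2 reaches half of its change at 38% of that stretch. For the two new bonds, C1-C4 reaches half of its change at 63% of that stretch, and C2-O5 reaches half of its change at 66% of that stretch.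

B: How many stages does the path have?

A: The blind forecast that the path would run in two stages does not hold: the path has a single stage.

B: Where do C1-C4 and C2-O5 stand at the far edge of the stretch?

A: At 96% of the stretch of the path in which the bonds change the electronic energy at B3LYP-D3(BJ)/def2-SVP in the gas phase is 33.1 kcal/mol above the minimum at the reactant end of the path, with C1-C4 at 1.82 Å (bond order 0.84), C2-O5 at 1.63 Å (0.81), C1-C2 at 2.64 Å (0.01), C4-O5 at 2.44 Å (0.02). At 96% of that stretch the path is not yet at its end: the energy there lies 33.1 kcal/mol above the minimum at the product end of the path. The step has a reaction energy of 0.0 kcal/mol in electronic energy between the minima at the two ends of the path at B3LYP-D3(BJ)/def2-SVP in the gas phase.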